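`[H]/N=[C:5](/N)[CH2:7][N:6]=[CH2:2]`

A: Start with the bonds. C5-N6 forms and C5-C7 breaks. In the same step C2-N6 drops to a single bond, and C7-N6 rises to a double bond. The reactant is `[H]/N=[C:5](/N)[CH2:7][N:6]=[CH2:2]`, the product `[H]/N=[C:5](/N)[N+:6]([CH2-:2])=[CH2:7]`.

B: So the amidine carbon C5 leaves the methylene carbon C7 and lands on the neighbouring nitrogen N6. What does the product look like as drawn?

A: N6 then carries three carbon atoms and a formal positive charge, and C2 is drawn as a methylene end with a formal negative charge. The reactant is drawn free of formal charges.

B: And the shape at the top of the path?

A: At the saddle point the reacting atoms C5, C7 and N6 form a ring of three atoms. The saddle point and the minima on both sides were optimised at B3LYP-D3(BJ)/def2-SVP in the gas phase. Every other level is a single point on those structures.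

B: Then two things are open. How high is the climb to this three-membered arrangement? And how does the number move when the level changes while the structures stay as they are?

A: A convention has to come in front of any energy: barriers are counted from the minimum at the reactant end of the path; unless something else is named they are given in electronic energy, in the gas phase, at B3LYP-D3(BJ)/def2-SVP.

B: Good. What does the dispersion term do to the barrier?

A: Here, at B3LYP-D3(BJ)/def2-SVP, in electronic energy, the D3(BJ) dispersion term moves the barrier, counted from the minimum at the reactant end of the path, by 0.6 kcal/mol, which counts as about the same.

B: What happens on going to the next level?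

A: For this saddle point, set against B3LYP-D3(BJ)/def2-SVP, M06-2X/def2-TZVP//B3LYP-D3(BJ)/def2-SVP raises the barrier, counted from the minimum at the reactant end of the path, by 4.4 kcal/mol, both in electronic energy in the gas phase.

B: And the remaining level?

A: There, set against B3LYP-D3(BJ)/def2-SVP, ωB97M-V/def2-TZVP//B3LYP-D3(BJ)/def2-SVP raises the barrier, counted from the minimum at the reactant end of the path, by 6.6 kcal/mol, both in electronic energy in the gas phase.

B: Now the barriers themselves, in the same order of levels.

A: For this migration, keeping the structures of the saddle point and of the minima on both sides as B3LYP-D3(BJ)/def2-SVP gave them, the barrier in electronic energy above the minimum at the reactant end of the path in the gas phase is 71.7 kcal/mol at B3LYP-D3(BJ)/def2-SVP, 72.3 kcal/mol at B3LYP/def2-SVP, 76.1 kcal/mol at M06-2X/def2-TZVP and 78.3 kcal/mol at ωB97M-V/def2-TZVP.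

B: The product is drawn with separated charges, so I also want the energy between the two ends. What does the geometry's own level say?

A: The calculation finds a reaction energy in electronic energy between the minima at the two ends of the path at B3LYP-D3(BJ)/def2-SVP in the gas phase that comes to 33.0 kcal/mol.

B: And with the dispersion term taken away?

A: That leaves a reaction energy in electronic energy between the minima at the two ends of the path at B3LYP/def2-SVP//B3LYP-D3(BJ)/def2-SVP in the gas phase that comes to 33.9 kcal/mol.

B: Then the other two levels, as above.

A: The single points yield a reaction energy in electronic energy between the minima at the two ends of the path at M06-2X/def2-TZVP//B3LYP-D3(BJ)/def2-SVP in the gas phase that comes to 37.1 kcal/mol.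

B: And the remaining one?

A: It returns a reaction energy in electronic energy between the minima at the two ends of the path at ωB97M-V/def2-TZVP//B3LYP-D3(BJ)/def2-SVP in the gas phase that comes to 39.7 kcal/mol.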